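The bonds to be made and broken can be read from the labelled reaction `C[Si](C)(C)[C:1]#[CH:6].C[S:7][OH:5]>>C[Si](C)(C)/[CH:1]=[CH:6]/[S@@:7](C)=[O:5]`: C1-H5 and C6-S7 form, and O5-H5 breaks. In the alkyne, C1 carries the trimethylsilyl group and C6 is the terminal carbon with its own hydrogen. In the other reactant, S7 carries a methyl group and is bound to O5, which holds H5. In the product, C1 has taken up H5 and C6 is bound to S7, while O5 stays on S7. C1 and C6 are joined by a triple bond in the alkyne and by a double bond in the product, and O5-S7 goes from a single to a double bond.

The step drawn here, read from left to right, is a syn addition of a sulfenic acid to an alkyne over five centres, giving the vinyl sulfoxide.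

The saddle point of this step and the minima on both sides were optimised at B3LYP-D3(BJ)/def2-SVP. The two other levels used here are single-point energies on those same structures. How high does the saddle point stand at the level of its own optimisation? What do the two single-point levels give for it? How far apart do the resulting barriers lie?

For the energies that now enter, energies are given in electronic energy at B3LYP-D3(BJ)/def2-SVP in the gas phase and a barrier is counted from the separated molecules, unless something else is named. The optimised structures give a 6.9 kcal/mol barrier above the separated molecules, in electronic energy at B3LYP-D3(BJ)/def2-SVP in the gas phase. The next single point yields a 12.3 kcal/mol barrier above the separated molecules, in electronic energy at M06-2X/6-31G(d)//B3LYP-D3(BJ)/def2-SVP in the gas phase. The remaining single point, on the same structures, yields a 14.9 kcal/mol barrier above the separated molecules, in electronic energy at ωB97X-D/6-311+G(d,p)//B3LYP-D3(BJ)/def2-SVP in the gas phase.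

The overall energy of the step is the next question. The optimisation level assigns it a reaction energy of -19.9 kcal/mol between the separate, relaxed molecules of the two sides, in electronic energy at B3LYP-D3(BJ)/def2-SVP in the gas phase. The next single point assigns it a reaction energy of -19.1 kcal/mol between the separate, relaxed molecules of the two sides, in electronic energy at M06-2X/6-31G(d)//B3LYP-D3(BJ)/def2-SVP in the gas phase. The remaining single point assigns it a reaction energy of -17.4 kcal/mol between the separate, relaxed molecules of the two sides, in electronic energy at ωB97X-D/6-311+G(d,p)//B3LYP-D3(BJ)/def2-SVP in the gas phase.

Each barrier can now be set against the value from the level on which the structures were optimised. Taking the single points in the same order, with B3LYP-D3(BJ)/def2-SVP as the reference, M06-2X/6-31G(d)//B3LYP-D3(BJ)/def2-SVP gives a barrier, counted from the separated molecules, that is 5.4 kcal/mol higher, in electronic energy in the gas phase. For the remaining level, with B3LYP-D3(BJ)/def2-SVP as the reference, ωB97X-D/6-311+G(d,p)//B3LYP-D3(BJ)/def2-SVP gives a barrier, counted from the separated molecules, that is 8.0 kcal/mol higher, in electronic energy in the gas phase.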